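Which bonds have to be made and broken here? Read the labels on the step as drawn: `N[C@H]1[C@@H](C[N:3](CC1)Cc1cc(c2c(ccc(F)c2)n1)O)O.[CH3:4][Cl:6]>>N[C@@H]1CC[N@@+:3](Cc2cc(O)c3cc(F)ccc3n2)([CH3:4])C[C@H]1O.[Cl-:6]`. N3-C4 forms and C4-Cl6 breaks. The step is an SN2 attack on an alkyl halide by a tertiary amine. What else can you read off the two sides? N3 carries three carbon substituents in the substrate and four in the product, where it bears a formal positive charge. C4 is the methyl carbon of the chloromethane, and Cl6 appears on the product side as chloride with a formal negative charge.

Now the questions. How high is the barrier of this step? And when somebody quotes one number for it, what kind of energy stands behind that number, and from where is it counted? One saddle point can carry several numbers, all of them correct.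

Take a convention for the moment: barriers start from the isolated molecules, as gas-phase electronic energy, unless said otherwise. The source of both geometries and energies is OrbMol v2 (a neural network potential). On that footing the step has a barrier of 23.1 kcal/mol in electronic energy above the separated molecules. The barrier belongs to a single starting conformer.

What happens when you leave the bare electronic energy? The next kind of energy to look at is free energy. The treatment of low modes after Grimme places each vibration's entropy between that of a harmonic oscillator and that of a free rotor, the softer the vibration the closer to the rotor, while zero-point energy and enthalpy stay harmonic. And the size of the shift? In free energy (Grimme's treatment of low modes, 298 K, 1 atm), the barrier from the separated molecules is 14.0 kcal/mol above its value in electronic energy. The step now carries a barrier of 37.1 kcal/mol in free energy above the separate molecules.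

Next, from where do you count? Two partners give you two possible zeros. From the complex of the two partners the electronic barrier is 7.2 kcal/mol higher than from the isolated molecules. Quoted that way, this step shows a barrier of 30.3 kcal/mol in electronic energy above the complex of both partners. In free energy, the same zero gives a barrier of 32.4 kcal/mol in free energy above the complex of both partners. The potential stands in for ωB97M-V with def2-TZVPD.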